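On seeing `O=Cc1cnc[nH]1` beside `[H]/N=C/N1C=C1C=O`, the forecaster thought of a shift of one ring carbon from one ring nitrogen to the other. The drawn structures allow that description. In the labelled reactant `O=C[c:7]1[cH:8][n:3][cH:6][nH:5]1`, C7 carries the aldehyde group and is bonded to N5, the nitrogen that bears hydrogen. N3 stands across the five-membered ring, joined to C8 on one side and to C6 on the other. In the product `[H]/[N:5]=[CH:6]/[N:3]1[CH:8]=[C:7]1C=O`, the bond C7-N5 breaks and the bond C7-N3 forms. A three-membered ring of N3, C8 and C7 results, and C6 with N5 remains as a chain attached to N3. The reacting atoms C7, N5, C6 and N3 make up a ring of four atoms at the transition state.

The forecaster reasoned that the exchange would gain nothing. It thought that the reactant would profit from delocalization around the five-membered ring, and that the small unsaturated ring of the product should be a poor substitute for it. The forecaster held that the aldehyde group on C7 could give no useful support to a carbon bridging two nitrogens. It also reasoned that neither nitrogen would offer a free lone pair to assist the shift, a mistaken premise, since N3 does have a free lone pair in the plane of the ring. The forecaster inferred that the product should lie high above the reactant, and that the transition state should therefore look like the product. The forecaster pictured C7 already near N3, with its bond to N5 expected to be substantially broken. It argued that the two nitrogens would stay close to one another during the shift, so that neither distance to the bridging carbon could become very long. For the barrier, the forecaster expected a very high value that would have to pay for all the losses it had counted.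

The calculation locates a single saddle point, and the path runs in one stage. The breaking bond starts with C7-N5 measuring 1.38 Å at the reactant end of the path. At the saddle point the calculation gives 2.00 Å for C7-N3 and 2.63 Å for C7-N5 at the transition state, and the new bond ends with C7-N3 measuring 1.51 Å at the product end of the path. A note on the electronic descriptors is needed at this point: the bond orders are of Wiberg's kind, in the IAO basis and the charges are IAO charges, at B3LYP-D3(BJ)/def2-SVP. On that footing the calculation gives a C7-N3 bond order of 0.63 at the transition state and a C7-N5 bond order of 0.10. Expressed as progress, C7-N5 has covered 93% of the way to its product bond order, while C7-N3 has covered 70% of the way to its product bond order. As for the sequence, along the path C7-N5 changes before C7-N3. The departing nitrogen changes in charge as well: the calculation gives N5 with a charge of -0.21 e at the reactant end of the path and then N5 with a charge of -0.45 e at the transition state.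

The energies require a convention: unless something else is named, an energy here is an electronic energy at ωB97M-V/def2-TZVP on geometries from B3LYP-D3(BJ)/def2-SVP in the gas phase, and a barrier is counted from the minimum at the reactant end of the path. According to the calculation, the same saddle point gives a barrier in electronic energy above the minimum at the reactant end of the path in the gas phase of 114.9 kcal/mol at B3LYP-D3(BJ)/def2-SVP, 118.8 kcal/mol at M06-2X/def2-TZVP and 117.5 kcal/mol at ωB97M-V/def2-TZVP. The calculation also gives a reaction energy of 98.7 kcal/mol in electronic energy between the minima at the two ends of the path at ωB97M-V/def2-TZVP//B3LYP-D3(BJ)/def2-SVP in the gas phase.

The four guesses can now be taken one at a time. On the character of the saddle point, the blind forecast that the transition state would be late holds: this is a late transition state. On the forming bond, the blind forecast of 1.70 Å for C7-N3 at the transition state came out 0.30 Å too short. On the breaking bond, the forecast of 2.05 Å for C7-N5 came out 0.58 Å too short. On the energy, the blind forecast of 85.0 kcal/mol for the barrier in electronic energy above the minimum at the reactant end of the path at ωB97M-V/def2-TZVP//B3LYP-D3(BJ)/def2-SVP in the gas phase came out 32.5 kcal/mol too low.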